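Start with what you can read off the drawing. The diene is `CS/[CH:4]=[CH:2]/[CH:6]=[CH2:5]`: C4 carries a methylthio group, C5 is a plain methylene end, and C2 and C6 stand between those two. The dienophile is `C[C:3](C=O)=[CH2:8]`: C3 carries a methyl group and a formyl group, and C8 is a methylene end. What has to happen? The two ends of the diene bond to the two carbons of the dienophile, and a six-membered ring closes. Along the way C6-C2 rises to a double bond, and C5-C6, C2-C4 and C3-C8 drop to a single bond.

Where is the fork? C5 can bond to either carbon of the dienophile. Take the endo ortho path, `CS/[CH:4]=[CH:2]/[CH:6]=[CH2:5].C[C:3](C=O)=[CH2:8]>>CS[C@@H:4]1[CH:2]=[CH:6][CH2:5][CH2:8][C@:3]1(C)C=O`: C5-C8 and C4-C3 form, and the exo ortho path makes the same two bonds. Now take the endo meta path, `CS/[CH:4]=[CH:2]/[CH:6]=[CH2:5].C[C:3](C=O)=[CH2:8]>>CS[C@H:4]1[CH:2]=[CH:6][CH2:5][C@@:3](C)(C=O)[CH2:8]1`: C5-C3 and C4-C8 form, and the exo meta path makes that same pair. Each pairing comes in two shapes, named by the formyl group: in endo it points towards the diene's two inner carbons, in exo away from them. That gives four paths from the same two molecules. In all four the reacting atoms form a ring of six atoms at the transition state, and in all four the formyl group is s-cis to the reacting C3-C8 double bond. So three questions stand open. How far has each new bond come? How high is each barrier? And what goes with the barrier?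

Before you look at the geometries, one convention: by bond order is meant the Wiberg bond order in the IAO basis, by charge the IAO charge, at B3LYP-D3(BJ)/def2-SVP.

Begin with the meta pairing. The optimised structure has C5-C3 at 2.39 Å and C4-C8 at 2.10 Å at the transition state of the endo meta path. Which of those two is further on? C4-C8 is further along than C5-C3 at the transition state of the endo meta path. Now the exo shape: the optimised structure shows C5-C3 at 2.42 Å and C4-C8 at 2.09 Å at the transition state of the exo meta path, and at the transition state of the exo meta path, C4-C8 is further along than C5-C3. Turn to the ortho pairing. Here the calculation finds C5-C8 at 2.02 Å and C4-C3 at 2.76 Å at the transition state of the endo ortho path, and C5-C8 is further along than C4-C3 at the transition state of the endo ortho path. On the exo side you meet C5-C8 at 2.01 Å and C4-C3 at 2.81 Å at the transition state of the exo ortho path, and C5-C8 is further along than C4-C3 at the transition state of the exo ortho path. How far along the path do these structures stand? The transition state is early in all four paths.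

Now you need energies. Here the level is ωB97M-V/def2-TZVP//B3LYP-D3(BJ)/def2-SVP in the gas phase, energies are told in electronic energy and a barrier is measured from the separated molecules, save where something else is named. How high is each barrier? The calculation places the four paths in rising order of the barrier in electronic energy above the separated molecules at ωB97M-V/def2-TZVP//B3LYP-D3(BJ)/def2-SVP in the gas phase: the endo ortho path, 15.4 kcal/mol; the exo ortho path, 16.7 kcal/mol; the endo meta path, 19.9 kcal/mol, and the exo meta path, 20.4 kcal/mol, about the same. Look at the ortho pair by itself: the barrier in electronic energy above the separated molecules at ωB97M-V/def2-TZVP//B3LYP-D3(BJ)/def2-SVP in the gas phase of the endo ortho path lies 1.3 kcal/mol below that of the exo ortho path. For that pair, the endo ortho path is favoured over the exo ortho path, of the paths computed. Between the two endo paths, the barrier in electronic energy above the separated molecules at ωB97M-V/def2-TZVP//B3LYP-D3(BJ)/def2-SVP in the gas phase of the endo meta path lies 4.5 kcal/mol above that of the endo ortho path.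

Now compare one atom across the paths: C4, the carbon bearing the methylthio group. The ortho pair shows C4 with a charge of -0.25 e at the transition state of the endo ortho path and C4 with a charge of -0.23 e at the transition state of the exo ortho path. The meta pair shows C4 with a charge of -0.21 e at the transition state of the endo meta path and C4 with a charge of -0.20 e at the transition state of the exo meta path. Does the charge on C4 at the transition state go along with the barrier? Among the four paths, in every pair that differs in both, the lower barrier in electronic energy above the separated molecules at ωB97M-V/def2-TZVP//B3LYP-D3(BJ)/def2-SVP in the gas phase goes with the more negative charge on C4 at the transition state; in two further pairs the barrier differs though that charge does not.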